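As drawn, the reaction is `Fc1ccc([C:2]#[N+:7][O-:8])cc1.CC/[CH:1]=[CH:9]/C=O>>CC[C@@H:1]1[O:8][N:7]=[C:2](c2ccc(F)cc2)[C@H:9]1C=O`. In `Fc1ccc([C:2]#[N+:7][O-:8])cc1` the carbon C2 carries the para-fluorophenyl ring and is joined through N7 to the terminal oxygen O8, which bears the formal negative charge. In `CC/[CH:1]=[CH:9]/C=O` the alkene carbon C1 carries the ethyl group and C9 carries the aldehyde group. To reach `CC[C@@H:1]1[O:8][N:7]=[C:2](c2ccc(F)cc2)[C@H:9]1C=O`, C2-C9 forms and O8-C1 forms, C2-N7 drops to a double bond and C9-C1 drops to a single bond. The product holds a ring of five atoms, made up of C1, O8, N7, C2 and C9.

From these structures the forecaster reasoned that both new bonds would close in a single event. It reasoned that the aldehyde group, conjugated with the alkene, should make the addition easier than on a plain alkene. The fluorine was thought to be too remote to change the reactivity of its partner. The forecaster expected an uneven closing of the two bonds to help keep the climb small. For the reaction energy, the forecaster argued that the exchange of two pi bonds for two sigma bonds should release much energy, and it thought that the lost conjugation between alkene and aldehyde would take some of this back.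

A convention is needed at this point: the level is ωB97M-V/def2-TZVP//B3LYP-D3(BJ)/def2-SVP in the gas phase and the energies are given in electronic energy, unless something else is named; a barrier is counted from the separated molecules. For this saddle point the calculation gives a barrier of 10.3 kcal/mol in electronic energy above the separated molecules at ωB97M-V/def2-TZVP//B3LYP-D3(BJ)/def2-SVP in the gas phase. The blind forecast of 9.5 kcal/mol for the barrier in electronic energy above the separated molecules at ωB97M-V/def2-TZVP//B3LYP-D3(BJ)/def2-SVP in the gas phase came out 0.8 kcal/mol too low, which counts as a hit. On the product side, the blind forecast of -42.0 kcal/mol for the reaction energy in electronic energy between the separate, relaxed molecules of the two sides at ωB97M-V/def2-TZVP//B3LYP-D3(BJ)/def2-SVP in the gas phase came out 4.8 kcal/mol too high.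

The same saddle point can be quoted with other figures once the method for the energy is exchanged: with the saddle point and the minima on both sides kept as optimised at B3LYP-D3(BJ)/def2-SVP, the barrier in electronic energy above the separated molecules in the gas phase comes to 5.5 kcal/mol at B3LYP-D3(BJ)/def2-SVP, 3.7 kcal/mol at B3LYP-D3(BJ)/6-31G(d), 11.4 kcal/mol at M06-2X/6-311+G(d,p), 5.9 kcal/mol at PBE0-D3(BJ)/def2-SVP and 10.3 kcal/mol at ωB97M-V/def2-TZVP. The shifts are counted against the method of the geometry itself. With the other basis set, set against B3LYP-D3(BJ)/def2-SVP, B3LYP-D3(BJ)/6-31G(d)//B3LYP-D3(BJ)/def2-SVP lowers the barrier, counted from the separated molecules, by 1.9 kcal/mol, both in electronic energy in the gas phase. For the second functional, set against B3LYP-D3(BJ)/def2-SVP, PBE0-D3(BJ)/def2-SVP//B3LYP-D3(BJ)/def2-SVP moves the barrier, counted from the separated molecules, by 0.4 kcal/mol, which counts as about the same, both in electronic energy in the gas phase. Finally, set against B3LYP-D3(BJ)/def2-SVP, M06-2X/6-311+G(d,p)//B3LYP-D3(BJ)/def2-SVP raises the barrier, counted from the separated molecules, by 5.9 kcal/mol, both in electronic energy in the gas phase.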